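Look at the two reactions as drawn, and take the bromo member to begin with: `Br/[CH:2]=[CH:8]/[CH:9]=[CH2:6].CC(=O)OC[CH:7]=[O:4]>>CC(=O)OC[C@H:7]1[CH2:6][CH:9]=[CH:8][C@@H:2](Br)[O:4]1`. Beside it stands the nitro member: `O=[N+]([O-])/[CH:2]=[CH:8]/[CH:9]=[CH2:6].CC(=O)OC[CH:7]=[O:4]>>CC(=O)OC[C@H:7]1[CH2:6][CH:9]=[CH:8][C@@H:2]([N+](=O)[O-])[O:4]1`. What do you see on the reacting atoms? The diene has four carbons in a row: C2, C8, C9 and C6. C6 is a bare methylene end. C2 carries the group that varies, a bromine atom in one reaction and a nitro group in the other. The partner is the same in both, an aldehyde whose carbon C7 bears an acetoxymethyl group and whose oxygen is O4. So the change sits directly on an atom that gains a bond, and nothing else differs.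

Which bonds change? C6-C7 forms, and C2-O4 forms in the same step. C9-C8 rises to a double bond, while C2-C8, C6-C9 and C7-O4 drop to single bonds. The product is a six-membered ring holding one oxygen atom.

Now you have questions to put. What does replacing the nitro group by bromine do to the barrier? Does the change reach both new bonds, or just the one at C2? How evenly do the two bonds form in each reaction?

For the energies, unless something else is named, barriers are counted from the separated molecules and given in electronic energy, in the gas phase, at ωB97M-V/def2-TZVP//B3LYP-D3(BJ)/def2-SVP. Going from one reaction to the other in the calculation, from the nitro member to the bromo member the barrier in electronic energy above the separated molecules at ωB97M-V/def2-TZVP//B3LYP-D3(BJ)/def2-SVP in the gas phase goes down by 3.9 kcal/mol, from 26.6 kcal/mol to 22.7 kcal/mol.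

Now open up each transition state. The group stands on C2. The bond to ask about next is C2-O4. How long is it? In the optimised structures, C2-O4 at the transition state of the bromo member, 2.11 Å, is longer than that bond at the transition state of the nitro member, 2.04 Å. And the other new bond, C6-C7, at the methylene end? A word on terms comes in here: by bond order is meant the Wiberg bond order in the IAO basis, at B3LYP-D3(BJ)/def2-SVP. The calculation finds that the two members are about the same in the C6-C7 distance and the mean share of their change in bond order that the two forming bonds have made, all at the transition state.

Within each reaction, which new bond has come further? At the transition state of the bromo member, C2-O4 is less advanced than C6-C7. And in the nitro member? At the transition state of the nitro member, C6-C7 is further along than C2-O4. How evenly do the two bonds change? As computed, the synchronicity at the transition state of the bromo member, 0.71, is smaller than that at the transition state of the nitro member, 0.77.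

Where does the step end? You have seen the ring in the drawing, and both reactions close it. In the calculation, the reaction energy in electronic energy between the separate, relaxed molecules of the two sides at ωB97M-V/def2-TZVP//B3LYP-D3(BJ)/def2-SVP in the gas phase for the nitro member, -30.8 kcal/mol, and that for the bromo member, -31.8 kcal/mol, are about the same. Back at the barriers for one further comparison, the barrier in electronic energy above the separated molecules at B3LYP-D3(BJ)/def2-SVP in the gas phase for the bromo member, 17.1 kcal/mol, is lower than that for the nitro member, 19.6 kcal/mol. And the C2-O4 distance at the transition state: does it go along with the barrier here? In this pair the lower barrier in electronic energy above the separated molecules at ωB97M-V/def2-TZVP//B3LYP-D3(BJ)/def2-SVP in the gas phase goes with the longer C2-O4 distance at the transition state.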